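A: Take the reactant as drawn, `[C-:3]#[N+:7][c:5]1ccccc1OC`. Ring carbon C5 carries the isocyanide group through N7, C3 is the terminal atom of that group, and a methoxy group stands on the ring carbon next to C5.

B: And the product, `COc1ccccc1C#N`?

A: C5-C3 forms and C5-N7 breaks. The ring has moved from nitrogen to carbon, while C3 and N7 stay joined to each other. The methoxy group stays where it was.

B: What would one expect from those structures alone?

A: The forecaster reasoned that a nitrile would be much more stable than a formally zwitterionic isocyanide. It thought that the new carbon-carbon bond would be stronger than the carbon-nitrogen bond it replaces. The forecaster concluded that the reaction would run downhill.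

B: And the climb to get there?

A: The forecaster pictured the aryl carbon bridging the two atoms of the isocyanide group. That arrangement should cost energy. The methoxy group should stabilise it slightly by donating electrons into the ring. An aryl group should also migrate more readily than an alkyl group. The forecaster judged that the barrier would lie a little below that of simple alkyl isocyanides.

B: Before any numbers, what convention do we count in?

A: Unless something else is named, an energy here is an electronic energy at ωB97M-V/def2-TZVP on geometries from B3LYP-D3(BJ)/def2-SVP in the gas phase, and a barrier is counted from the reactant at its lowest located minimum.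

B: How high is the climb, then?

A: The calculation gives a barrier in electronic energy above the reactant at its lowest located minimum at ωB97M-V/def2-TZVP//B3LYP-D3(BJ)/def2-SVP in the gas phase that comes to 39.8 kcal/mol. On the height of that climb, the blind forecast of 37.0 kcal/mol for the barrier in electronic energy above the reactant at its lowest located minimum at ωB97M-V/def2-TZVP//B3LYP-D3(BJ)/def2-SVP in the gas phase lies 2.8 kcal/mol under the calculated value.

B: And the rearrangement as a whole?

A: For the whole change there is a reaction energy in electronic energy between the separate, relaxed molecules of the two sides at ωB97M-V/def2-TZVP//B3LYP-D3(BJ)/def2-SVP in the gas phase that comes to -20.8 kcal/mol. The blind forecast of -23.0 kcal/mol for the reaction energy in electronic energy between the separate, relaxed molecules of the two sides at ωB97M-V/def2-TZVP//B3LYP-D3(BJ)/def2-SVP in the gas phase lies 2.2 kcal/mol under the calculated value.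

B: What does the same saddle point give at other levels?

A: With the saddle point and the minima on both sides kept as optimised at B3LYP-D3(BJ)/def2-SVP, the barrier in electronic energy above the reactant at its lowest located minimum in the gas phase comes to 44.5 kcal/mol at B3LYP-D3(BJ)/def2-SVP, 41.2 kcal/mol at B3LYP/6-31G(d), 41.0 kcal/mol at B3LYP-D3(BJ)/6-31G(d), 41.9 kcal/mol at B3LYP-D3(BJ)/def2-TZVP and 39.8 kcal/mol at ωB97M-V/def2-TZVP.

B: How far does each one move from the geometry's own level?

A: Set against B3LYP-D3(BJ)/def2-SVP, B3LYP/6-31G(d)//B3LYP-D3(BJ)/def2-SVP lowers the barrier, counted from the reactant at its lowest located minimum, by 3.3 kcal/mol, both in electronic energy in the gas phase. Then, set against B3LYP-D3(BJ)/def2-SVP, B3LYP-D3(BJ)/6-31G(d)//B3LYP-D3(BJ)/def2-SVP lowers the barrier, counted from the reactant at its lowest located minimum, by 3.5 kcal/mol, both in electronic energy in the gas phase. Finally, set against B3LYP-D3(BJ)/def2-SVP, B3LYP-D3(BJ)/def2-TZVP//B3LYP-D3(BJ)/def2-SVP lowers the barrier, counted from the reactant at its lowest located minimum, by 2.6 kcal/mol, both in electronic energy in the gas phase.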